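`C[N:5](N)[C:8](=O)[CH2:6][C:3]#N`

Student: What does a methyl group on N5 in place of a hydrogen do to the barrier of this fragmentation?

Tutor: Start with the structures as drawn. The methyl member is `C[N:5](N)[C:8](=O)[CH2:6][C:3]#N`, the hydrogen member `N#[C:3][CH2:6][C:8](=O)[NH:5]N`. In both, N5 is bonded to the carbonyl carbon C8 and carries an amino group. C8 is bonded to the methylene carbon C6, and C6 to the cyano carbon C3. The whole step for the methyl member reads `C[N:5](N)[C:8](=O)[CH2:6][C:3]#N>>O=[C:8]=[CH2:6].C[N:5](N)[C:3]#N`. N5-C3 forms, C6-C3 breaks and N5-C8 breaks, and the reacting atoms form a ring of four atoms at the transition state. The cyano group passes from carbon to nitrogen, and C8 and C6 leave as `C=C=O`. The group that is changed sits directly on N5, an atom that gains one bond and gives up another.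

A forecaster who saw only the structures argued as follows. The forecaster reasoned that a methyl group on the nitrogen would add electron density there and should help the new bond to the cyano carbon. It reasoned that the methyl group would be uncomfortable beside the amide in the reactant and that this discomfort should be released as the amide bond opens. The forecaster thought that a firmer amide conjugation could work the other way, but it expected this to count for little. The forecaster expected the methyl member to have the lower barrier, with a gap that should be of limited size for a change on one atom.

A word on conventions: unless something else is named, an energy here is an electronic energy at ωB97M-V/def2-TZVP on geometries from B3LYP-D3(BJ)/def2-SVP in the gas phase, and a barrier is counted from the minimum at the reactant end of the path. On which member it is, the blind forecast that the methyl member would have the lower barrier holds: the barrier in electronic energy above the minimum at the reactant end of the path at ωB97M-V/def2-TZVP//B3LYP-D3(BJ)/def2-SVP in the gas phase for the methyl member, 82.2 kcal/mol, is lower than that for the hydrogen member, 89.0 kcal/mol. Set side by side, the barrier in electronic energy above the minimum at the reactant end of the path at ωB97M-V/def2-TZVP//B3LYP-D3(BJ)/def2-SVP in the gas phase of the methyl member lies 6.8 kcal/mol below that of the hydrogen member. The blind forecast of 2.5 kcal/mol for the gap by which the methyl member would lie below the other, both barriers taken in electronic energy above the minimum at the reactant end of the path at ωB97M-V/def2-TZVP//B3LYP-D3(BJ)/def2-SVP in the gas phase, came out 4.3 kcal/mol too small.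

Now look at the two transition states. The bonds to ask about are those at N5, then C6-C3. For what follows, the bond orders are of Wiberg's kind, in the IAO basis, at B3LYP-D3(BJ)/def2-SVP. In the optimised structures the two members are about the same in the N5-C3 distance, the C6-C3 distance, the N5-C8 distance, the mean share of their change in bond order that the three forming and breaking bonds have made and the synchronicity, all at the transition state. As to its place on the path, the transition state is central in both members.

Where does the step end? At the product side, the reaction energy in electronic energy between the minima at the two ends of the path at ωB97M-V/def2-TZVP//B3LYP-D3(BJ)/def2-SVP in the gas phase for the methyl member, 40.2 kcal/mol, is lower than that for the hydrogen member, 43.0 kcal/mol.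

There remain the barriers at the level of the geometries. The methyl member has a barrier of 80.5 kcal/mol in electronic energy above the minimum at the reactant end of the path at B3LYP-D3(BJ)/def2-SVP in the gas phase for the methyl member. The hydrogen member has a barrier of 86.6 kcal/mol in electronic energy above the minimum at the reactant end of the path at B3LYP-D3(BJ)/def2-SVP in the gas phase for the hydrogen member.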